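In `[CH:2]#[N+:4][NH-:1]` the carbon end, C2, carries one hydrogen and is triply bonded to N4; N4 bears a formal positive charge, and N1, at the other end of the chain, bears one hydrogen and a formal negative charge. In `CN(C)C(=O)[C:7](C)=[CH2:5]` a double bond joins C5, a methylene end with two hydrogens, to C7, and C7 carries a methyl group and the carbonyl carbon of a dimethylamide group. The step as drawn is `[CH:2]#[N+:4][NH-:1].CN(C)C(=O)[C:7](C)=[CH2:5]>>CN(C)C(=O)[C@@:7]1(C)[NH:1][N:4]=[CH:2][CH2:5]1`. As drawn, from left to right, this step is a 1,3-dipolar cycloaddition of a nitrile imine to an alkene.

The reacting atoms of the first molecule are the two ends of its three-atom chain, C2 and N1, with N4 between them. Those of the second are the two carbons of its double bond. Two bonds form: C2-C5 joins the carbon end of the chain to the methylene end of the alkene, and N1-C7 joins the nitrogen end to the carbon that bears the methyl and dimethylamide groups. C5-C7 drops to a single bond. C2-N4, a triple bond in the reactant, is drawn as a double bond in the product. The methyl and dimethylamide groups stay attached to C7 throughout, and their own bonds are unchanged.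

The product, `CN(C)C(=O)[C@@:7]1(C)[NH:1][N:4]=[CH:2][CH2:5]1`, is a neutral molecule with a new five-membered ring, and the ring holds a carbon-nitrogen double bond; C7 now bears N1 as well as its two groups. At the saddle point, C2, N4, N1, C7 and C5 make up a ring of five atoms.

Counted from the separated molecules: electronic energies, gas phase, geometries from B3LYP-D3(BJ)/def2-SVP throughout. -7.1 kcal/mol: by so much this step's barrier moves from B3LYP/def2-SVP, 9.5 kcal/mol, to B3LYP-D3(BJ)/def2-SVP, 2.4 kcal/mol. The class's own record, 173 steps computed alike: a median move of -6.6 kcal/mol, eight of ten from -7.9 kcal/mol to -5.7 kcal/mol: this step lies inside that span. A next step of this class computed alike: its barrier at B3LYP/def2-SVP plus the class's median, give or take 1.3 kcal/mol, is what to expect at B3LYP-D3(BJ)/def2-SVP: it held in eight of ten or more of these steps. This step's own sum, 2.9 kcal/mol, misses its barrier at B3LYP-D3(BJ)/def2-SVP by 0.5 kcal/mol: within the allowance; taken as it is, the barrier at B3LYP/def2-SVP misses that at B3LYP-D3(BJ)/def2-SVP by 7.1 kcal/mol; this step is itself among the 173 steps counted.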